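`C1CC1[NH2+:6][BH3-:9].CC(C)[N:1]=[CH2:5]>>C1CC1[NH:6][BH2:9].CC(C)[NH:1][CH3:5]`

`C1CC1[NH2+:6][BH3-:9].CCC[N:1]=[CH2:5]>>C1CC1[NH:6][BH2:9].CCC[NH:1][CH3:5]`

The two reactions drawn here belong to one class: read from left to right, each is a transfer of two hydrogens from an amine borane to an imine.

Both reactions use one and the same amine borane, and the same six atoms react in each. That amine borane has a cyclopropyl ring on N6. N6 carries a formal plus charge and two hydrogens, one of them H6, and it is bonded to B9, which carries a formal minus charge and three hydrogens, one of them H9. The partner is an imine with a methylene end: C5 bears two hydrogens and is double-bonded to N1. As drawn, H6 passes from nitrogen to nitrogen and H9 passes from boron to carbon: H6-N6 and B9-H9 break, H6-N1 and H9-C5 form, and C5-N1 drops to a single bond. The one change is the group on N1, an atom that takes a new bond in the reaction. The isopropyl member has an isopropyl group there, joined through a carbon bearing two methyl groups; the propyl member has a straight propyl chain, joined through its end carbon. On the boron side, both members give the same neutral product, with one hydrogen left on N6 and two on B9. On the imine side, each gives a secondary amine: N1 bears the former H6, a methyl group made from C5 and the former H9, and its isopropyl or propyl group.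

At 1.0 kcal/mol or less a gap counts as too close to call; every barrier below is an electronic energy in the gas phase; both members' barriers are counted from the separated molecules; the geometries come from B3LYP-D3(BJ)/def2-SVP for both levels.

The isopropyl member's barrier stands at 4.7 kcal/mol and the propyl member's at 4.2 kcal/mol at B3LYP-D3(BJ)/def2-SVP, a gap of 0.5 kcal/mol: too close to call.

At ωB97M-V/def2-TZVP, the isopropyl member has a barrier of 13.1 kcal/mol and the propyl member one of 12.0 kcal/mol: the propyl member has the lower one, by 1.1 kcal/mol.

From B3LYP-D3(BJ)/def2-SVP to ωB97M-V/def2-TZVP the isopropyl member's barrier moves by +8.4 kcal/mol and the propyl member's by +7.8 kcal/mol: the gap (the propyl member's barrier less the isopropyl member's) goes from -0.5 kcal/mol to -1.1 kcal/mol and so moves by 0.6 kcal/mol.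

Over 77 counted pairs, made of 79 reactions of this class, the same change of level moves a barrier by 7.5 kcal/mol in the median and a pair's gap by 0.5 kcal/mol, sizes without sign; eight of ten gaps move by 1.2 kcal/mol or less; 45 of the pairs have a gap that is called at B3LYP-D3(BJ)/def2-SVP: at ωB97M-V/def2-TZVP the order is kept in 35 of these, turned round in none and too close to call in 10; this pair is one of those counted.

Where a further pair of the class comes in, the gap at B3LYP-D3(BJ)/def2-SVP stands for the gap at ωB97M-V/def2-TZVP, give or take 1.2 kcal/mol in eight cases of ten; the barriers themselves move at least twice as far: 7.5 kcal/mol in the median against 0.5 kcal/mol; none of these numbers says how accurate either level is.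

This pair's gap moves by 0.6 kcal/mol, within the 1.2 kcal/mol that eight of ten keep; too close to call at B3LYP-D3(BJ)/def2-SVP, the pair's order is called at ωB97M-V/def2-TZVP: the propyl member has the lower barrier.

How often such an estimate holds was counted on some computed cases of the class; for further cases it may hold less often.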